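A: The problem. Take the step `C[C@@H]1O[C:1](=[O:5])N[CH2:3]1>>C[C@@H]1O[C@:1]2([OH:5])N[C@H:3]12`. What follows is electronic energy with zero-point energy at ωB97X-D3/def2-TZVP in the gas phase wherever nothing else is named, with each barrier counted from the reactant as the data set optimised it. The energies at ωB97X-D3/def2-TZVP are those of the data set of Grambow, Pattanaik and Green; the set checked that the motion of the imaginary mode fits the bonds that change and reports no path followed down from the saddle point; bond orders, charges and any energy named at B3LYP-D3(BJ)/def2-SVP are ours, on the data set's geometries. How high is the barrier, and which of C3-H3 and C3-C1 is further along at the transition state?

B: Read the structures before anything else. What is bonded to what?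

A: The reactant is a five-membered ring. C1 carries the double bond to O5 and sits between a ring oxygen and the ring nitrogen. C3 is the methylene carbon on the other side of that nitrogen, and H3 is one of its hydrogens. In the product O5 bears the former H3, and C1 is bonded to C3, so the old ring is split into a three-membered ring of C1, the nitrogen and C3, fused to a four-membered ring.

B: So which bonds change?

A: C3-C1 forms, O5-H3 forms, C3-H3 breaks. The drawn double bond C1-O5 drops to a single bond. The reacting atoms C1, O5, H3 and C3 make a ring of four atoms at the saddle point.

B: Then the geometry question. Where does H3 sit between C3 and O5, and how close have the two carbons come?

A: The calculation gives C3-C1 at 1.67 Å and O5-H3 at 1.28 Å and C3-H3 at 1.65 Å at the transition state. For reference, it gives C3-H3 at 1.09 Å in the reactant as the data set optimised it.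

B: Distances alone do not say how far each bond has changed. What is the measure?

A: Bond orders are Wiberg bond orders in the IAO basis and charges are IAO charges, at B3LYP-D3(BJ)/def2-SVP on the data set's geometries. On the breaking bond, C3-H3 has made 73% of its change in bond order at the transition state. On the new carbon-carbon bond, C3-C1 has made 46% of its change in bond order.

B: And the verdict between those two?

A: At the transition state, C3-H3 is further along than C3-C1. For the hydrogen's new partner, O5-H3 has made 37% of its change in bond order at the transition state.

B: What of the carbonyl bond itself?

A: The calculation finds a C1-O5 bond order of 1.19.

B: Does H3 carry charge while it sits between its two partners?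

A: The calculation gives H3 with a charge of 0.12 e in the reactant as the data set optimised it. At the saddle point it gives H3 with a charge of 0.35 e at the transition state and C3 with a charge of -0.26 e.

B: Where does the saddle point stand overall?

A: The three forming and breaking bonds have made 52% of their change in bond order on average, and this is a central transition state.

B: Now the energies. What does the fused product cost?

A: The calculation gives a reaction energy of 68.3 kcal/mol in electronic energy with zero-point energy at ωB97X-D3/def2-TZVP in the gas phase (between the two sides as the data set optimised them).

B: And the climb?

A: It comes out as a barrier of 126.2 kcal/mol in electronic energy with zero-point energy at ωB97X-D3/def2-TZVP in the gas phase (above the reactant as the data set optimised it).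

B: The way back?

A: For that the calculation gives a reverse barrier of 57.9 kcal/mol in electronic energy with zero-point energy at ωB97X-D3/def2-TZVP in the gas phase (above the product as the data set optimised it).

Answer: a barrier of 126.2 kcal/mol in electronic energy with zero-point energy at ωB97X-D3/def2-TZVP in the gas phase (above the reactant as the data set optimised it); C3-H3 further along than C3-C1 at the transition state.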